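Question: in the step `CC(C)/[CH:6]=[S+:3]/[O-:9].C[C:5](c1ccoc1)=[CH2:7]>>CC(C)[C@@H:6]1[S:3][O:9][CH2:7][C@@:5]1(C)c1ccoc1`, how far along its path does the saddle point lie, how does that go with the reaction energy, and where does this step stand among its like?

Answer: the ring of atoms in which the bonds change has five members at the saddle point, running from C6 through S3 and O9 to C7 and C5 and closing back on C6, and the transition state is endo. Endo and exo go by the alkene's methyl group here, and not by its aryl group. The step drawn here, read from left to right, is a 1,3-dipolar cycloaddition of a sulfine (a thiocarbonyl oxide) to an alkene.

The sulfine is `CC(C)/[CH:6]=[S+:3]/[O-:9]`. It brings three reacting atoms, C6, S3 and O9. C6 is joined to S3 by a double bond, and O9 is joined to S3 by a single bond. S3 bears the formal positive charge and O9 the formal negative charge. C6 carries one hydrogen and an isopropyl group, whose branching carbon is bonded directly to C6.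

The alkene is `C[C:5](c1ccoc1)=[CH2:7]`. It brings two reacting atoms, C5 and C7, joined by a double bond. C7 is a methylene end with two hydrogens and no other group. C5 bears no hydrogen: it carries a methyl group and a furan ring. The furan is bonded to C5 through a ring carbon that has no direct bond to the ring oxygen. That furan ring is a five-membered ring of four carbons and one oxygen, and each of its atoms stays outside the list of bonds that change.

Two bonds form in this step. The new bond C6-C5 joins the carbon end of the sulfine to the substituted end of the alkene. The new bond O9-C7 joins the oxygen end of the sulfine to the methylene end of the alkene. C6-S3 drops to a single bond, and C5-C7 drops to a single bond.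

The product is `CC(C)[C@@H:6]1[S:3][O:9][CH2:7][C@@:5]1(C)c1ccoc1`. Its five-membered ring holds one sulfur, one oxygen and three carbons. Read around that ring, S3 is bonded to O9, O9 to C7, C7 to C5, C5 to C6, and C6 back to S3. The formal charges on S3 and O9 are gone in the product as drawn. C6 now carries its hydrogen, the isopropyl group, S3 and C5. C5 carries the methyl group, the furan ring, C6 and C7. C7 stands as a methylene group between O9 and C5. C6 and C5 are neighbouring stereocentres, each drawn with a defined configuration.

How far a bond has come means the share that it has made of its change in Wiberg bond order between the path's two ends; energies are electronic, at B3LYP-D3(BJ)/def2-SVP, in the gas phase, counted from the complex of the two partners. The step has a barrier of 19.5 kcal/mol and a reaction energy of -25.1 kcal/mol. At the saddle point C6-C5 measures 2.33 Å (bond order 0.33) and O9-C7 measures 1.99 Å (bond order 0.43). 39%: so far, on the mean, the two forming bonds have come at the saddle point; over 299 steps of the class, computed alike, the median is 37%, and the middle eight tenths run from 33% to 39%: this step lies at the upper edge of that span, within a point of its end. Up to a reaction energy of -30.6 kcal/mol, their median, these steps make up the more downhill half, with saddle points at a median of 36%; the other half at 38%: in this class the bonds have come less far at the saddle points of the more downhill steps; this step is of the less downhill half. Three classes computed alike, in the order of their median reaction energies, each with that median and with the median of how far the bonds have come at its saddle points: a 1,3-dipolar cycloaddition of an azimine to an alkyne, 158 steps: -51.5 kcal/mol, 30%; this step's class, 299 steps: -30.6 kcal/mol, 37%; a [1,7]-sigmatropic hydrogen shift, 67 steps: -3.7 kcal/mol, 49%. In this step's class the bonds have come within 4 points of the class's median in eight of ten or more of the steps: so much to allow for on a next step of the class; less far the more downhill that next step is. A basis as small as def2-SVP describes oxidised sulfur poorly. On the same geometries the more reliable ωB97M-V/def2-TZVP gives this step a barrier of 27.7 kcal/mol and a reaction energy of -21.9 kcal/mol. At ωB97M-V/def2-TZVP the median reaction energy for this step's class would be about -27 kcal/mol in place of -30.6 kcal/mol.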